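How high is the barrier of the step `O=[C:9]1[CH2:1][CH2:4][N:8]1c1c(F)c(F)c(F)c(F)c1F>>O=[C:9]=[N:8]c1c(F)c(F)c(F)c(F)c1F.[CH2:1]=[CH2:4]`, and which numbers can stand for it?

The reactant contains a four-membered ring. C9 carries the carbonyl oxygen and is bonded to C1 and N8. N8 carries a pentafluorophenyl group and is bonded to C4, while C1 and C4 are methylene carbons joined to each other. The bonds C1-C9 and C4-N8 break, C1-C4 rises to a double bond, and N8-C9 rises to a double bond.

The step drawn here, read from left to right, is a [2+2] cycloreversion of a beta-lactam to an alkene and an isocyanate.

The forecaster mistakenly reasoned that an allowed concerted path would be closed to this ring, when a beta-lactam in fact has one, akin to a ketene cycloaddition in reverse. The forecaster thought the barrier would sit slightly below that of a plain cyclobutane cleavage, since the heteroatoms should assist and opening the ring should help. For the reaction energy, the forecaster reasoned that two sigma bonds would be traded for two pi bonds at a cost. Opening the ring should release energy, and the isocyanate and ethylene should both be reasonably stable fragments. The pentafluorophenyl group should change this little, since it would stay on nitrogen on both sides. The forecaster concluded that the reaction would be endothermic.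

For the numbers that follow, unless something else is named, an energy here is an electronic energy at ωB97M-V/def2-TZVP on geometries from B3LYP-D3(BJ)/def2-SVP in the gas phase, and a barrier is counted from the reactant at its lowest located minimum. The calculation gives a barrier of 55.6 kcal/mol in electronic energy above the reactant at its lowest located minimum at ωB97M-V/def2-TZVP//B3LYP-D3(BJ)/def2-SVP in the gas phase. The blind forecast of 46.0 kcal/mol for the barrier in electronic energy above the reactant at its lowest located minimum at ωB97M-V/def2-TZVP//B3LYP-D3(BJ)/def2-SVP in the gas phase came out 9.6 kcal/mol too low.

The same saddle point can be quoted in other kinds of energy. The first correction leads to a barrier of 52.4 kcal/mol in electronic energy with zero-point energy above the reactant at its lowest located minimum at ωB97M-V/def2-TZVP//B3LYP-D3(BJ)/def2-SVP in the gas phase. Thermal terms then bring a barrier of 52.8 kcal/mol in enthalpy above the reactant at its lowest located minimum at ωB97M-V/def2-TZVP//B3LYP-D3(BJ)/def2-SVP in the gas phase.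

The free energy of activation is the difference in free energy between the saddle point and the starting minimum. The harmonic treatment yields a barrier of 51.5 kcal/mol in free energy (harmonic, 1 atm) above the reactant at its lowest located minimum at ωB97M-V/def2-TZVP//B3LYP-D3(BJ)/def2-SVP in the gas phase. A separate treatment of the low modes brings a barrier of 51.9 kcal/mol in free energy (low modes after Grimme, 1 atm) above the reactant at its lowest located minimum at ωB97M-V/def2-TZVP//B3LYP-D3(BJ)/def2-SVP in the gas phase. The other standard state comes to a barrier of 51.5 kcal/mol in free energy (harmonic, 1 M) above the reactant at its lowest located minimum at ωB97M-V/def2-TZVP//B3LYP-D3(BJ)/def2-SVP in the gas phase and to a barrier of 51.9 kcal/mol in free energy (low modes after Grimme, 1 M) above the reactant at its lowest located minimum at ωB97M-V/def2-TZVP//B3LYP-D3(BJ)/def2-SVP in the gas phase.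

Where the count begins is the next question. A second starting point yields a barrier of 55.6 kcal/mol in electronic energy above the minimum at the reactant end of the path at ωB97M-V/def2-TZVP//B3LYP-D3(BJ)/def2-SVP in the gas phase.

The step leads on to the two products. The geometry calculation arrives at a reaction energy in electronic energy between the minima at the two ends of the path at B3LYP-D3(BJ)/def2-SVP in the gas phase that comes to 12.6 kcal/mol. Its refined counterpart is a reaction energy in electronic energy between the minima at the two ends of the path at ωB97M-V/def2-TZVP//B3LYP-D3(BJ)/def2-SVP in the gas phase that comes to 13.8 kcal/mol. One further count closes the step. Here the result is a reaction energy in electronic energy between the separate, relaxed molecules of the two sides at ωB97M-V/def2-TZVP//B3LYP-D3(BJ)/def2-SVP in the gas phase that comes to 17.7 kcal/mol. The blind forecast of 18.0 kcal/mol for the reaction energy in electronic energy between the separate, relaxed molecules of the two sides at ωB97M-V/def2-TZVP//B3LYP-D3(BJ)/def2-SVP in the gas phase came out 0.3 kcal/mol too high, which counts as a hit.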